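What has to be made and broken to turn the two molecules of `O=[C:4]=[CH2:7].CS[C:2]#[C:1]C>>CS[C:2]1=[C:1](C)[CH2:7][C:4]1=O` into one?

Two bonds have to be made, C7-C1 and C4-C2, and no atom loses a partner outright: C7-C4 drops to a single bond and C2-C1 goes from triple to double. As drawn, from left to right, this step is a [2+2] cycloaddition of a ketene with an alkyne to a cyclobutenone. Start on the left with `[CH2:7]=[C:4]=O`. Its central carbon C4 holds the oxygen by a double bond and also holds C7, a methylene end, by a double bond. The other molecule, `C[C:1]#[C:2]SC`, has its triple bond between C2 and C1. C2 carries a methylthio group through the sulfur atom, and C1 carries a methyl group. On the right stands one molecule, `CS[C:2]1=[C:1](C)[CH2:7][C:4]1=O`, with a four-membered ring of C4, C2, C1 and C7. The new bond C4-C2 joins the carbonyl carbon to the sulfur-bearing carbon. The new bond C7-C1 joins the methylene carbon to the methyl-bearing carbon.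

A reaction energy is the difference between the separate, relaxed molecules of the two sides; the energies are electronic, in the gas phase; the geometries come from B3LYP-D3(BJ)/def2-SVP and stay the same at both levels. The reaction energy of this step is -45.1 kcal/mol at B3LYP-D3(BJ)/def2-SVP, -41.2 kcal/mol at ωB97M-V/def2-TZVP, a shift of +3.9 kcal/mol. In this class, with 76 steps counted, the median shift is +2.2 kcal/mol, with eight of ten between +0.3 kcal/mol and +3.5 kcal/mol; this step, one of those counted, lies over that span. For a further step in this class, the estimate of the reaction energy at ωB97M-V/def2-TZVP is the value at B3LYP-D3(BJ)/def2-SVP plus 2.2 kcal/mol, allowing 1.9 kcal/mol (how far that span reaches from its median); the margin tells how well the one level can stand in for the other in this class, not how accurate either is. Applied to this step, the rule turns -45.1 kcal/mol into -42.9 kcal/mol (plus 2.2 kcal/mol); the value computed at ωB97M-V/def2-TZVP is -41.2 kcal/mol, 1.7 kcal/mol away, inside the margin; a step beyond the span's end nearer the median can still lie inside the margin, which is the span's longer side.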